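Start with what sits on the reacting atoms. The three-atom partner is `[CH2:8]=[N+:6]=[N-:5]`: a methylene end C8, a central nitrogen N6 with a formal positive charge, and a terminal nitrogen N5 with a formal negative charge. There is no substituent on it beyond the two hydrogens at C8. The alkene is `CC(C)/[CH:1]=[CH:7]/C`, drawn trans, with an isopropyl group on C1 and a methyl group on C7. Each alkene carbon also carries one hydrogen.

The product is `CC(C)[C@H:1]1[N:5]=[N:6][CH2:8][C@@H:7]1C`, a five-membered ring holding two nitrogens joined by a double bond. To get there, C8-C7 forms and N5-C1 forms. The isopropyl carbon ends up next to nitrogen and the methyl carbon ends up next to the ring methylene. C7-C1 drops to a single bond and C8-N6 drops to a single bond. Both C1 and C7 become stereocentres in the drawn product. At the saddle point the reacting atoms C1, C7, C8, N6 and N5 make up a ring of five atoms.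

That leaves the questions a drawing cannot settle. How high is the climb? Where on the path does the top lie? How far apart are the two pairs of atoms at either end of the bond-changing stretch? Do the bonds change in one go or in separate phases?

Two conventions come in here. For the energies, energies are given in electronic energy at B3LYP-D3(BJ)/def2-SVP in the gas phase, unless something else is named, and a barrier is counted from the complex of the two partners. For the bonding, bond orders are Wiberg bond orders in the IAO basis and charges are IAO charges.

The thing to look at near the reactant end is the pair of gaps between the ends of the three-atom unit and the two alkene carbons. In the calculation, at 4% of the stretch of the path in which the bonds change the electronic energy at B3LYP-D3(BJ)/def2-SVP in the gas phase is 11.8 kcal/mol above the complex of the two partners, with C8-C7 at 2.63 Å (bond order 0.07), N5-C1 at 2.63 Å (0.06).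

Next comes the top of the hill and its place on the path. The computed path has a barrier in electronic energy above the complex of the two partners at B3LYP-D3(BJ)/def2-SVP in the gas phase that comes to 20.2 kcal/mol. A single-point energy on the same geometries gives a barrier in electronic energy above the complex of the two partners at ωB97M-V/def2-TZVP//B3LYP-D3(BJ)/def2-SVP in the gas phase that comes to 23.0 kcal/mol. As for its location, the transition state comes at 35% of the stretch of the path in which the bonds change. Judged by how far the bond changes have come, the transition state is early.

What about the two new bonds taken one by one? For the carbon-carbon contact, C8-C7 reaches half of its change at 44% of the stretch of the path in which the bonds change. For the nitrogen-carbon contact, N5-C1 reaches half of its change at 51% of that stretch. On the matter of phases, along the path the bonds change in one stage.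

The last place to stop is on the product side of the top, where the ring is closing and the same two distances are again the ones to check. There, at 73% of the stretch of the path in which the bonds change the electronic energy at B3LYP-D3(BJ)/def2-SVP in the gas phase is 2.8 kcal/mol below the complex of the two partners, with C8-C7 at 1.72 Å (bond order 0.88), N5-C1 at 2.00 Å (0.71).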